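`N#C[C:1]#[N+:7][O-:3].C[C:5](C)=[CH:9]Cl>>C[C:5]1(C)[C:1](C#N)=[N:7][O:3][C@@H:9]1Cl`

`N#C[C:1]#[N+:7][O-:3].COC(=O)[CH:9]=[C:5](C)C>>COC(=O)[C@@H:9]1[O:3][N:7]=[C:1](C#N)[C:5]1(C)C`

Read from left to right, both reactions drawn here are of one class: each is a 1,3-dipolar cycloaddition of a nitrile oxide to an alkene.

The single change between the two drawings stands on C9: the chloro member has a chlorine atom there, the methoxycarbonyl member a methoxycarbonyl group, an ester joined to C9 through its carbonyl carbon. The nitrile oxide is the same in both. Its carbon C1 bears a cyano group and is triply bonded to N7, and N7 is bonded to O3; N7 carries the positive formal charge and O3 the negative one. In each alkene, C5 bears two methyl groups and is double-bonded to C9, which also bears one hydrogen. In both members the new bond C1-C5 forms and the new bond O3-C9 forms, and no bond breaks as drawn. C5-C9 drops to a single bond, and C1-N7, drawn triple in the nitrile oxide, stands as a double bond in the product. The varied group therefore sits directly on an atom that takes a new bond. The cyano group stays on C1 and the two methyl groups stay on C5. Each product is a neutral five-membered ring running C1, N7, O3, C9, C5, with C9 a stereocentre drawn in one configuration.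

The barriers are given in electronic energy, in the gas phase; for either member a barrier is the height above the separated molecules; at 1.0 kcal/mol or less a gap counts as too close to call; no structure is optimised anew for either level: the geometries are those of B3LYP-D3(BJ)/def2-SVP.

At B3LYP-D3(BJ)/def2-SVP, the chloro member has a barrier of 12.0 kcal/mol and the methoxycarbonyl member one of 11.3 kcal/mol; the gap, 0.7 kcal/mol, is too close to call.

The chloro member's barrier stands at 15.8 kcal/mol and the methoxycarbonyl member's at 14.7 kcal/mol at ωB97M-V/def2-TZVP; between the two lies a gap of 1.1 kcal/mol, the methoxycarbonyl member being the lower.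

Set against B3LYP-D3(BJ)/def2-SVP, ωB97M-V/def2-TZVP moves the chloro member's barrier by +3.8 kcal/mol and the methoxycarbonyl member's by +3.4 kcal/mol; taken as the methoxycarbonyl member's barrier less the chloro member's, the gap is -0.7 kcal/mol at B3LYP-D3(BJ)/def2-SVP and -1.1 kcal/mol at ωB97M-V/def2-TZVP, a move of 0.4 kcal/mol.

Among 781 counted pairs that 884 reactions of the class form, a barrier's move has a median size of 4.8 kcal/mol, a gap's move one of 0.3 kcal/mol, and eight of ten gaps move by no more than 0.6 kcal/mol; 445 of the pairs have a gap that is called at B3LYP-D3(BJ)/def2-SVP: at ωB97M-V/def2-TZVP the order is kept in 409 of these, turned round in none and too close to call in 36; this pair is one of those counted.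

With a further pair of the class in view, carry the gap over from B3LYP-D3(BJ)/def2-SVP to ωB97M-V/def2-TZVP unchanged and allow 0.6 kcal/mol, which covers eight cases of ten; the barriers themselves move at least twice as far: 4.8 kcal/mol in the median against 0.3 kcal/mol; what is counted is what the change of level does to a pair's gap, not the error of either level.

The gap of this pair moves by 0.4 kcal/mol, which lies within the 0.6 kcal/mol that covers eight cases of ten; and an order that cannot be called at B3LYP-D3(BJ)/def2-SVP is called at ωB97M-V/def2-TZVP: the lower barrier is the methoxycarbonyl member's.

How often such an estimate holds was counted on some computed cases of the class; for further cases it may hold less often.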